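Describe what happens along the path of `CCC/[CH:4]=[N+:8]1\CCC(=O)[N-:2]1.C[N:5]=[CH2:7]>>CCC[C@H:4]1[N:8]2CCC(=O)[N:2]2[N:5](C)[CH2:7]1`, and state where its transition state lies and how high its barrier stands.

The answer starts at the reactant end of the path, where no bond has started to change and the two molecules stand as drawn. One molecule is `CCC/[CH:4]=[N+:8]1\CCC(=O)[N-:2]1`. It contains a five-membered ring with one carbonyl group, and both of its ring nitrogens carry a formal charge. N8 carries the positive charge and N2 the negative charge, while C4, which bears the propyl chain and one hydrogen, is double-bonded to N8. The other molecule is `C[N:5]=[CH2:7]`, in which N5 bears a methyl group and is double-bonded to the methylene carbon C7. As drawn, no bond joins the two molecules.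

The step drawn here, read from left to right, is a 1,3-dipolar cycloaddition of an azomethine imine to an imine. This way round is one of two ways in which these two partners could add; calculation alone does not settle which way such partners take in an experiment.

The product side is `CCC[C@H:4]1[N:8]2CCC(=O)[N:2]2[N:5](C)[CH2:7]1`. Comparing it atom by atom with the reactants, C4-C7 forms and N2-N5 forms. C4-N8 drops to a single bond, and C7-N5 drops to a single bond. N2 has three bonds there, to N8, to N5 and to the carbonyl carbon. The product as drawn carries no formal charge and holds two five-membered rings that share two nitrogen atoms. The propyl chain, the methyl group and the carbonyl group are drawn unchanged on both sides.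

The two forming bonds are followed by their lengths and bond orders. Bond orders are Wiberg bond orders in the IAO basis. Here the level is B3LYP-D3(BJ)/def2-SVP in the gas phase, energies are told in electronic energy and a barrier is measured from the complex of the two partners, save where something else is named.

The atoms to look at on the climb are C4 with C7 and N2 with N5. 24% into the stretch of the path in which the bonds change, the electronic energy at B3LYP-D3(BJ)/def2-SVP in the gas phase stands at 16.3 kcal/mol above the complex of the two partners; C4-C7 is 2.14 Å long (bond order 0.31), N2-N5 is 2.34 Å long (0.17).

Where does the transition state lie? The transition state comes at 32% of the stretch of the path in which the bonds change.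

Is this transition state early, central or late? Early or late is judged here by the bond orders: on average the two forming bonds have come 41% of their way at the transition state (early under 40%, late over 60%), which makes it central; the place on the way, in per cent of the stretch, is a second measure. The transition state has the exo shape.

How high does it stand? The calculation gives an 18.5 kcal/mol barrier in electronic energy above the complex of the two partners at B3LYP-D3(BJ)/def2-SVP in the gas phase. Beside it stands a 21.7 kcal/mol barrier in electronic energy above the complex of the two partners at ωB97M-V/def2-TZVP//B3LYP-D3(BJ)/def2-SVP in the gas phase. The path has a single stage.

On the far side of the transition state, the atoms to look at are again C4 with C7 and N2 with N5. 75% into the stretch of the path in which the bonds change, the electronic energy at B3LYP-D3(BJ)/def2-SVP in the gas phase stands at 0.0 kcal/mol above the complex of the two partners; C4-C7 is 1.55 Å long (bond order 0.96), N2-N5 is 1.52 Å long (0.88).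

At 75% of that stretch the path is not yet at its end: the energy there lies 5.2 kcal/mol above the minimum at the product end of the path. For the step, the calculation finds a -5.2 kcal/mol reaction energy in electronic energy between the minima at the two ends of the path at B3LYP-D3(BJ)/def2-SVP in the gas phase.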